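The forecaster saw the drawn structures, the bonds that change, the level and the medium, and none of the calculation's numbers. The step on the page is `NC(=O)[CH:4]=[CH2:10].N#Cc1ccc([C:6](=[O:5])[O:7][OH:3])cc1>>NC(=O)[C@H:4]1[CH2:10][O:3]1.N#Cc1ccc([C:6]([OH:5])=[O:7])cc1`. The step drawn here, read from left to right, is an epoxidation of an alkene by a peracid (the Prilezhaev reaction). Partner A is `[CH2:10]=[CH:4]C(N)=O`, which bears C4 and C10, and partner B is `N#Cc1ccc([C:6](=[O:5])[O:7][OH:3])cc1`, which bears O3, O5, C6, O7 and H3. As drawn, the amide group sits on C4, and the cyano group sits on the ring that carries C6. O3 ends up bonded to both C4 and C10, the O3-O7 bond breaks, and H3 moves from O3 to O5.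

The forecaster reasoned that O3 would act as the electrophile. It reasoned that the amide group would pull electron density out of the double bond and make the alkene a poorer nucleophile, which would raise the barrier. The forecaster expected the cyano group to make O3 more electrophilic and the leaving carboxylate better, and it expected a somewhat lower barrier from that. The forecaster judged that the cyano group would only partly make up for the amide. It guessed one figure for the climb from the complex of the two molecules.

For the geometry the forecaster expected the oxygen transfer to lead and the proton transfer to lag. The O3-O7 bond should be clearly stretched at the transition state. H3 should still be attached to O3 and should only be starting to lean toward O5. The new carbon-oxygen bonds should still be long. The forecaster concluded from these three points that the transition state would be central.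

Now the calculation. The optimised saddle point has a single imaginary frequency of 435i cm-1, and the path has a single stage. Take the peroxide bond. It shows O3-O7 at 1.43 Å at the reactant end of the path and then O3-O7 at 1.83 Å at the transition state. The forecast of 1.88 Å for O3-O7 proved 0.05 Å too long, which counts as a hit. Turn to the bond that holds the hydrogen. It shows O3-H3 at 0.99 Å at the reactant end of the path and then O3-H3 at 1.02 Å at the transition state. The forecast of 1.02 Å for O3-H3 proved exactly right, which counts as a hit. On the receiving side of that hydrogen, H3-O5 at the transition state, 1.60 Å, is longer than O3-H3, 1.02 Å. For the two new bonds to carbon, C10-O3 at the transition state, 1.98 Å, is shorter than C4-O3, 2.19 Å. The finished ring has C10-O3 at 1.43 Å at the product end of the path and C4-O3 at 1.43 Å.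

Distances alone leave open how far each bond has come, and bond orders speak to that: the charges are IAO charges and the bond orders are of Wiberg's kind, in the IAO basis, at B3LYP-D3(BJ)/def2-SVP. O3-O7 has made 47% of its change in bond order at the transition state, and C10-O3 has made 39% of its change in bond order. C4-O3 has made 29% of its change in bond order. On the hydrogen's side, H3-O5 has made 14% of its change in bond order, and O3-H3 has made 13% of its change in bond order. Over the whole set, the several forming and breaking bonds have made 28% of their change in bond order on average. The blind forecast that the transition state would be central does not hold: the transition state is early.

Next comes the energy. Unless something else is named, barriers are counted from the complex of the two partners and given in electronic energy, in the gas phase, at ωB97M-V/def2-TZVP//B3LYP-D3(BJ)/def2-SVP. A look at the frontier orbitals of the two molecules comes before the heights: the gap from the HOMO of partner B to the LUMO of partner A at B3LYP-D3(BJ)/def2-SVP, 6.7 eV, is larger than the gap from the HOMO of partner A to the LUMO of partner B at B3LYP-D3(BJ)/def2-SVP, 4.1 eV. On charge, partner A has given up 0.31 e of charge at the transition state. The cost of reaching the saddle-point shape divides between the partners: the electronic distortion energy of partner B at B3LYP-D3(BJ)/def2-SVP in the gas phase, 26.7 kcal/mol, is larger than that of partner A, 3.9 kcal/mol. The 3.9 kcal/mol of electronic energy to distort partner A, the 26.7 kcal/mol of electronic energy to distort partner B and the electronic interaction energy of -18.4 kcal/mol between them add up to the barrier of 12.2 kcal/mol in electronic energy above the separated molecules at B3LYP-D3(BJ)/def2-SVP in the gas phase. The step as a whole ends with a reaction energy that comes to -57.2 kcal/mol in electronic energy between the minima at the two ends of the path at ωB97M-V/def2-TZVP//B3LYP-D3(BJ)/def2-SVP in the gas phase. For the climb itself, the calculation arrives at a barrier that comes to 29.1 kcal/mol in electronic energy above the complex of the two partners at ωB97M-V/def2-TZVP//B3LYP-D3(BJ)/def2-SVP in the gas phase. The blind forecast of 19.0 kcal/mol for the barrier in electronic energy above the complex of the two partners at ωB97M-V/def2-TZVP//B3LYP-D3(BJ)/def2-SVP in the gas phase proved 10.1 kcal/mol too low.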